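Question: for the step `N[C:7](=O)[C:4](N)(N)[C-:6]=[NH2+:3]>>N[C:7](=O)[C:6]([NH2:3])=[C:4](N)N`, which bonds change, and how high is the barrier at each of the levels applied to the same stationary points?

C7-C6 forms and C7-C4 breaks. These two changes move the carboxamide group, whose carbonyl carbon is C7, from C4 to the neighbouring C6. In the reactant `N[C:7](=O)[C:4](N)(N)[C-:6]=[NH2+:3]`, C4 carries the carboxamide group and two amino groups and is bonded to C6. C6 is drawn with a negative formal charge and a double bond to N3, which is drawn with a positive formal charge. In the product `N[C:7](=O)[C:6]([NH2:3])=[C:4](N)N`, C6 holds C7 and the amino nitrogen N3, and no formal charges remain. C6-N3 drops to a single bond, and C6-C4 rises to a double bond. At the saddle point the atoms C7, C4 and C6 form a three-membered ring, and the changing bond C6-N3 lies outside it.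

What does the migration cost, and what does it give back? How does the value depend on the level that evaluates these structures? A convention comes before any energy: barriers are counted from the minimum at the reactant end of the path; unless something else is named they are given in electronic energy, in the gas phase, at B3LYP-D3(BJ)/def2-SVP. The structures were optimised at B3LYP-D3(BJ)/def2-SVP, and the other levels are single points on them.

For the geometry's own level the calculation gives a barrier in electronic energy above the minimum at the reactant end of the path at B3LYP-D3(BJ)/def2-SVP in the gas phase that comes to 19.7 kcal/mol. The product minimum lies at a reaction energy of -44.4 kcal/mol in electronic energy between the minima at the two ends of the path at B3LYP-D3(BJ)/def2-SVP in the gas phase.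

The next level by name yields a barrier in electronic energy above the minimum at the reactant end of the path at M06-2X/def2-TZVP//B3LYP-D3(BJ)/def2-SVP in the gas phase that comes to 20.6 kcal/mol. As for the shift, going from B3LYP-D3(BJ)/def2-SVP to M06-2X/def2-TZVP//B3LYP-D3(BJ)/def2-SVP, in electronic energy in the gas phase, moves the barrier, counted from the minimum at the reactant end of the path, by 1.0 kcal/mol, which counts as about the same. The step then has a reaction energy of -42.2 kcal/mol in electronic energy between the minima at the two ends of the path at M06-2X/def2-TZVP//B3LYP-D3(BJ)/def2-SVP in the gas phase.

The remaining level returns a barrier in electronic energy above the minimum at the reactant end of the path at ωB97M-V/def2-TZVP//B3LYP-D3(BJ)/def2-SVP in the gas phase that comes to 22.4 kcal/mol. With it comes a reaction energy of -39.3 kcal/mol in electronic energy between the minima at the two ends of the path at ωB97M-V/def2-TZVP//B3LYP-D3(BJ)/def2-SVP in the gas phase. For the barrier, going from B3LYP-D3(BJ)/def2-SVP to ωB97M-V/def2-TZVP//B3LYP-D3(BJ)/def2-SVP, in electronic energy in the gas phase, raises the barrier, counted from the minimum at the reactant end of the path, by 2.7 kcal/mol.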